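I begin with the one line the forecaster saw: `[H]/N=[CH:3]\[CH2:9]/[C:4](C)=[N:2]/[H]>>[H]/N=[CH:3]\[NH:2][C:4](C)=[CH2:9]`. The forecaster thought at once of a carbon group shifting across a three-atom framework. I read the drawing atom by atom. In the starting structure, C3 carries its own imine nitrogen and is joined to the methylene carbon C9. C9 is joined to C4. C4 bears a methyl group and a double bond to N2. In the final structure, C3 sits on N2, and C9 is a terminal methylene on C4. Now I count the changes. N2-C3 is a new bond. C3-C9 breaks. C4-C9 rises to a double bond. N2-C4 drops to a single bond. Four atoms carry all of this: N2, C3, C9 and C4. The methyl group stays where it is, and so does the imine on C3.

The forecaster reasoned that a concerted shift must pass through a four-membered cyclic arrangement. In that arrangement C3 would bridge C9 and N2 at once. It judged the orbital overlap across such a ring to be poor, and it expected the barrier to pay for that. It also thought the imine on C3 could offer some help. The lone pair on N2 should be a good nucleophile toward C3. The forecaster concluded with a single figure for the barrier. The forecaster expected both partial bonds to be long and roughly balanced. It reasoned from the small size of nitrogen that the forming bond should be a little shorter than the breaking one. The forecaster assumed the two processes to be coupled in one ring, so the transition state should lie about midway between the two ends.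

I leave the forecast there. Now I go through the calculation one item at a time.

What does the path look like? The path runs in one stage. The optimised structure has a single imaginary frequency of 709i cm-1. Which bonds carry that motion? Of the stretching of the two forming and breaking bonds in the imaginary mode, N2-C3 makes up 45%.

Now I measure the bond that breaks. The calculation starts me with C3-C9 measuring 1.51 Å at the reactant end of the path. Then comes C3-C9 measuring 1.90 Å at the transition state. The forecast of 2.05 Å for C3-C9 came out 0.15 Å too long, which counts as a hit.

Next I measure the new bond. The computed path gives N2-C3 measuring 1.38 Å at the product end of the path. Then I step back to N2-C3 measuring 1.64 Å at the transition state. The forecast of 1.95 Å for N2-C3 came out 0.31 Å too long.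

How high is the climb? Energies are given in electronic energy at M06-2X/def2-TZVP//B3LYP-D3(BJ)/def2-SVP in the gas phase, unless something else is named, and a barrier is counted from the minimum at the reactant end of the path. The barrier in electronic energy above the minimum at the reactant end of the path in the gas phase, always with the saddle point and the minima on both sides as optimised at B3LYP-D3(BJ)/def2-SVP, comes to 57.8 kcal/mol at B3LYP-D3(BJ)/def2-SVP, 60.0 kcal/mol at ωB97M-V/def2-TZVP and 59.5 kcal/mol at M06-2X/def2-TZVP. The blind forecast of 48.0 kcal/mol for the barrier in electronic energy above the minimum at the reactant end of the path at M06-2X/def2-TZVP//B3LYP-D3(BJ)/def2-SVP in the gas phase came out 11.5 kcal/mol too low. Over the whole step I get a reaction energy in electronic energy between the minima at the two ends of the path at M06-2X/def2-TZVP//B3LYP-D3(BJ)/def2-SVP in the gas phase that comes to -3.9 kcal/mol.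

I turn to the bonding, and by bond order is meant the Wiberg bond order in the IAO basis, by charge the IAO charge, at B3LYP-D3(BJ)/def2-SVP. The two bonds that form and break show N2-C3 with a bond order of 0.68 at the transition state and C3-C9 with a bond order of 0.58. The other two bonds show C4-C9 with a bond order of 1.17 and N2-C4 with a bond order of 1.62.

I want the charges as pairs, each atom beside itself. The nitrogen has -0.43 e on N2 at the reactant end of the path, then -0.27 e on N2 at the transition state. The methylene carbon has -0.29 e on C9 at the reactant end of the path, then -0.41 e on C9 at the transition state.

One question remains: where on the path does the saddle point lie? N2-C3 has made 60% of its change in bond order, and C3-C9 has made 43% of its change in bond order. The two forming and breaking bonds have made 51% of their change in bond order on average, with a synchronicity of 0.83 at the transition state. The blind forecast that the transition state would be central holds: the saddle point is central.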